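`C/[N:9]=[CH:8]/[O:7][c:3]1ccc(-c2cccc([N+](=O)[O-])c2)cn1`

Two bonds carry this case: C3-N9 forms and C3-O7 breaks, in the step `C/[N:9]=[CH:8]/[O:7][c:3]1ccc(-c2cccc([N+](=O)[O-])c2)cn1>>C[N:9]([CH:8]=[O:7])[c:3]1ccc(-c2cccc([N+](=O)[O-])c2)cn1`. The step drawn here, read from left to right, is a Chapman rearrangement.

Read the left-hand structure with me. C3 belongs to the ring and stands next to the ring nitrogen. From C3 the chain runs through O7 to C8, which carries one hydrogen, and C8 is double-bonded to N9, which bears a methyl group. Now the right-hand structure. N9 sits directly on C3 and keeps its methyl group, C8 stays on N9, and O7 is bonded to C8 alone. So C3 keeps its place in the ring and exchanges O7 for N9. Count the neighbours, as you can do this from the drawing: N9 has two on the left, C8 and the methyl carbon, and three on the right, with C3 added. O7 has two on the left, C3 and C8, and one on the right. In the drawing, O7-C8 rises to a double bond, and C8-N9 drops to a single bond. The rest of the molecule stays as drawn: the pyridine ring carries a benzene ring, and that benzene ring bears a nitro group.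

Two things are open for you to settle along the way, and I will put each when we reach it. Two conventions for what comes. Energies are given in electronic energy at B3LYP-D3(BJ)/def2-SVP in the gas phase and a barrier is counted from the minimum at the reactant end of the path, unless something else is named. Also, by bond order is meant the Wiberg bond order in the IAO basis.

Now walk the path from the reactant end. Put your eye on C3-N9 and C3-O7: the point at 3% of the stretch of the path in which the bonds change has an electronic energy at B3LYP-D3(BJ)/def2-SVP in the gas phase of 19.4 kcal/mol above the minimum at the reactant end of the path, with 2.22 Å for C3-N9 (bond order 0.07), 1.42 Å for C3-O7 (0.91).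

Where does the transition state lie? 33% of the stretch of the path in which the bonds change lies before the transition state. The two forming and breaking bonds have made 44% of their change in bond order at the transition state, on average: by that measure (under 40% early, over 60% late) it is central; where it lies on the way, in per cent of the stretch, is another measure. How high does the path go? The climb comes out as a 37.4 kcal/mol barrier above the minimum at the reactant end of the path, in electronic energy at B3LYP-D3(BJ)/def2-SVP in the gas phase, and beside it stands a 39.0 kcal/mol barrier above the minimum at the reactant end of the path, in electronic energy at ωB97M-V/def2-TZVP//B3LYP-D3(BJ)/def2-SVP in the gas phase.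

The path runs in one stage. Do C3-N9 and C3-O7 change together, or one after the other? Along the path C3-N9 and C3-O7 change together. In numbers, C3-N9 has made half of its change by 35% of the stretch of the path in which the bonds change, and C3-O7 has made half of its change by 37% of that stretch.

Now go past the transition state. Look again at C3-N9 and C3-O7: the point at 99% of the stretch of the path in which the bonds change has an electronic energy at B3LYP-D3(BJ)/def2-SVP in the gas phase of 13.6 kcal/mol below the minimum at the reactant end of the path, with 1.43 Å for C3-N9 (bond order 0.96), 2.60 Å for C3-O7 (0.01).

The point at 99% of that stretch is not the path's end: its energy stands 11.5 kcal/mol above the minimum at the product end of the path. The calculation gives a -25.1 kcal/mol reaction energy between the minima at the two ends of the path, in electronic energy at B3LYP-D3(BJ)/def2-SVP in the gas phase.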